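`CC(C)(C)[S@:2](=O)[O:8][CH2:6][C:7](Cl)=[CH2:5]`

Five atoms make up the ring in which the bonds change: S2, O8, C6, C7 and C5. S2 carries the tert-butyl group and a second oxygen outside this ring, and C7 carries the chlorine. The reaction as drawn is `CC(C)(C)[S@:2](=O)[O:8][CH2:6][C:7](Cl)=[CH2:5]>>CC(C)(C)[S:2](=O)([CH2:5][C:7](Cl)=[CH2:6])=[O:8]`. The step drawn here, read from left to right, is a [2,3] rearrangement of an allyl sulfinate to an allyl sulfone.

Which bonds have to appear and which have to go? C5-S2 forms, joining the methylene end of the double bond to sulfur, and C6-O8 breaks, parting the other methylene carbon from its oxygen. C5-C7 drops to a single bond, C7-C6 rises to a double bond, and O8-S2 rises to a double bond. So the carbon-carbon double bond moves by one position, and S2 ends up with two doubly bound oxygens.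

Do the making of C5-S2 and the breaking of C6-O8 belong to a single passage, or does an intermediate stand between them? In the calculation, the path runs in one stage.

What do the reacting atoms look like at the saddle point? The optimised structure has C5-S2 at 2.55 Å and C6-O8 at 2.04 Å at the transition state. For scale, the breaking bond begins at a C6-O8 distance of 1.42 Å at the reactant end of the path, and the new bond settles at a C5-S2 distance of 1.84 Å at the product end of the path.

Bond orders are Wiberg bond orders in the IAO basis and charges are IAO charges, at B3LYP-D3(BJ)/def2-SVP. Which of the two bonds has come further by the saddle point? C5-S2 has made 30% of its change in bond order at the transition state, and C6-O8 has made 61% of its change in bond order. In the bonds themselves, the structure has a bond order of 0.22 for C5-S2 and a bond order of 0.38 for C6-O8. As for the sequence, along the path C6-O8 changes before C5-S2, and the saddle point carries a synchronicity of 0.66 at the transition state.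

Where on the way from reactant to product does this structure lie? The two forming and breaking bonds have made 46% of their change in bond order on average at the transition state, and the saddle point is central.

What happens to the charges on O8 and S2, the two atoms that stay joined? O8 with a charge of -0.56 e at the reactant end of the path stands against O8 with a charge of -0.74 e at the transition state. Likewise, S2 with a charge of 1.18 e at the reactant end of the path stands against S2 with a charge of 1.39 e at the transition state.

How high is the climb to this saddle point? The setting, unless another is named: free energy (harmonic, 1 atm), ωB97M-V/def2-TZVP//B3LYP-D3(BJ)/def2-SVP, the gas phase, with a barrier measured from the reactant at its lowest located minimum. The climb comes out as a barrier of 36.9 kcal/mol at ωB97M-V/def2-TZVP//B3LYP-D3(BJ)/def2-SVP in the gas phase, in free energy (harmonic, 1 atm), above the reactant at its lowest located minimum.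

Does a surrounding medium touch this climb? The barrier, counted from the reactant at its lowest located minimum, falls by 4.4 kcal/mol on the way from the gas phase into the SMD (solvation model based on density) continuum model of acetonitrile, at B3LYP-D3(BJ)/def2-SVP, in electronic energy.

Where does the step end, with `C=C(Cl)CS(=O)(=O)C(C)(C)C` formed? The calculation closes it with a -7.7 kcal/mol reaction energy at ωB97M-V/def2-TZVP//B3LYP-D3(BJ)/def2-SVP in the gas phase, in free energy (harmonic, 1 atm), between the reactant and the product, each at its lowest located minimum.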